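Study notes, one step. Here it is as drawn: `[CH:5](=[CH:7]\c1cn(S(=O)(=O)c2c(Cl)cc(Cl)cc2)c2ccccc21)/[C:6](c1ccncc1)=O.C(=O)(C[S-:9])OC>>n1(cc(c2ccccc12)[C@H:7](/[CH:5]=[C:6](\[O-])c1ccncc1)[S:9]CC(OC)=O)S(=O)(c1ccc(Cl)cc1Cl)=O`. In the substrate on the left, a carbon-carbon double bond joins C7 and C5. C7 is attached to the indole unit and C5 to the carbonyl carbon C6, which also bears a pyridine ring. The indole nitrogen carries a sulfonyl group with a dichlorophenyl ring on it. The partner is the thioglycolate thiolate, with the formal negative charge on S9. On the right, S9 is bonded to C7, and the oxygen on C6 carries the negative charge. So C7-S9 forms, C5-C7 becomes a single bond, C6-C5 turns into a double bond and the double bond from C6 to oxygen becomes a single bond. The reaction is a conjugate addition of a thiolate to an unsaturated carbonyl compound.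

The forecaster had the structures, the changing bonds, the method and what was asked, but no number. The forecaster reasoned that soft and polarisable sulfur should suit a soft carbon electrophile. It expected the pyridyl ring on the ketone to help hold the developing negative charge. It reasoned that the aryl sulfonyl group would largely remove the donation of the indole into the enone. Against that, the forecaster expected attack at C7 to cost the conjugation between the indole and the alkene. It thought the ester group would make the thiolate a weaker nucleophile than a simple alkyl thiolate. It also assumed tight binding of the bare anion to its partner in the gas phase, and it reasoned that part of this binding would have to be given up. From these points the forecaster reasoned toward one figure for the barrier. It expected the forming C7-S9 bond to be much longer at the transition state than a finished carbon-sulfur single bond. It reasoned that sulfur bonds of this kind should show long transition states.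

Now the energies. Barriers are counted from the complex of both partners, as gas-phase electronic energy. A neural network potential named OrbMol v2 supplied both geometries and energies. The potential was built to copy ωB97M-V with def2-TZVPD. Geometries and energies both include a correction from a small network trained on similar steps at the potential's target DFT level. The computation finds a barrier that comes to 10.0 kcal/mol. The blind guess of 6.0 kcal/mol for the barrier lies 4.0 kcal/mol under the calculated value. The step as a whole comes with a reaction energy of 4.4 kcal/mol between the minima at either end. The barrier is counted from one arrangement and conformer of the partners, and a lower one may exist.

Next, the bonds. The charges and the Wiberg bond orders come from GFN2-xTB. The saddle point carries a bond order of 0.32 for C7-S9 at the transition state, beside a bond order of 1.48 for C5-C7 and a bond order of 1.23 for C6-C5. As for the two partners, the thioglycolate thiolate has given up electron density at the saddle point, and the substrate has taken up electron density at the saddle point. The product side has C7-S9 measuring 1.90 Å at the product end of the path, and the saddle point has C7-S9 measuring 2.46 Å at the saddle point. The forecast of 2.45 Å for C7-S9 is 0.01 Å shorter than the calculated value. The saddle point lies below the separated partners.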